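`CO[C:10]1=[C:5](C)[N:6](C)[C:9](=[O:4])[C:1]1=[O:7]`

Two bonds have to break in this step, N6-C9 and C9-C1. Atoms that were apart stay apart. The five-membered ring of `CO[C:10]1=[C:5](C)[N:6](C)[C:9](=[O:4])[C:1]1=[O:7]` opens, and C9 departs with O4 as carbon monoxide, `[C-]#[O+]`. What stays behind is the open chain `C/[N:6]=[C:5](\C)[C:10](=[C:1]=[O:7])OC`. N6-C5 rises to a double bond, C1-C10 rises to a double bond, C9-O4 rises to a triple bond, and C10-C5 drops to a single bond. The methoxy group stays on C10, the methyl groups stay on C5 and N6, and O7 stays on C1.

The saddle point of this step and the minima on both sides were optimised at B3LYP-D3(BJ)/def2-SVP; every other level met here is a single point on those geometries. How far does the barrier shift from that level to each of the others? How high does it then stand at each? Barriers are counted from the minimum at the reactant end of the path; unless something else is named they are given in electronic energy, in the gas phase, at B3LYP-D3(BJ)/def2-SVP.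

Two of the other levels share one basis set, and they come first. In electronic energy in the gas phase, the change from B3LYP-D3(BJ)/def2-SVP to B3LYP/6-31G(d)//B3LYP-D3(BJ)/def2-SVP lowers the barrier, counted from the minimum at the reactant end of the path, by 2.9 kcal/mol. For the second of the pair, in electronic energy in the gas phase, the change from B3LYP-D3(BJ)/def2-SVP to B3LYP-D3(BJ)/6-31G(d)//B3LYP-D3(BJ)/def2-SVP lowers the barrier, counted from the minimum at the reactant end of the path, by 3.4 kcal/mol. The next level keeps the method of the geometry's own level and takes another basis set. In electronic energy in the gas phase, the change from B3LYP-D3(BJ)/def2-SVP to B3LYP-D3(BJ)/def2-TZVP//B3LYP-D3(BJ)/def2-SVP lowers the barrier, counted from the minimum at the reactant end of the path, by 5.7 kcal/mol. Two levels built on other functionals close the series. For the first of them, in electronic energy in the gas phase, the change from B3LYP-D3(BJ)/def2-SVP to M06-2X/6-311+G(d,p)//B3LYP-D3(BJ)/def2-SVP lowers the barrier, counted from the minimum at the reactant end of the path, by 3.4 kcal/mol. For the second, in electronic energy in the gas phase, the change from B3LYP-D3(BJ)/def2-SVP to ωB97M-V/def2-TZVP//B3LYP-D3(BJ)/def2-SVP lowers the barrier, counted from the minimum at the reactant end of the path, by 3.4 kcal/mol.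

With the shifts told, the barriers themselves stand in the same order of levels, headed by the geometry's own. On the geometries optimised at B3LYP-D3(BJ)/def2-SVP, the saddle point's and those of the minima on both sides, the barrier in electronic energy above the minimum at the reactant end of the path in the gas phase comes to 52.7 kcal/mol at B3LYP-D3(BJ)/def2-SVP, 49.8 kcal/mol at B3LYP/6-31G(d), 49.3 kcal/mol at B3LYP-D3(BJ)/6-31G(d), 47.0 kcal/mol at B3LYP-D3(BJ)/def2-TZVP, 49.2 kcal/mol at M06-2X/6-311+G(d,p) and 49.2 kcal/mol at ωB97M-V/def2-TZVP.

What energy separates the two ends of the path at each of these levels? The calculation opens the series with a 46.1 kcal/mol reaction energy in electronic energy between the minima at the two ends of the path at B3LYP-D3(BJ)/def2-SVP in the gas phase. The pair sharing one basis set comes next, with a 42.0 kcal/mol reaction energy in electronic energy between the minima at the two ends of the path at B3LYP/6-31G(d)//B3LYP-D3(BJ)/def2-SVP in the gas phase. Beside it stands a 43.0 kcal/mol reaction energy in electronic energy between the minima at the two ends of the path at B3LYP-D3(BJ)/6-31G(d)//B3LYP-D3(BJ)/def2-SVP in the gas phase. The series then has a 38.4 kcal/mol reaction energy in electronic energy between the minima at the two ends of the path at B3LYP-D3(BJ)/def2-TZVP//B3LYP-D3(BJ)/def2-SVP in the gas phase. It continues with a 37.0 kcal/mol reaction energy in electronic energy between the minima at the two ends of the path at M06-2X/6-311+G(d,p)//B3LYP-D3(BJ)/def2-SVP in the gas phase. It closes with a 36.9 kcal/mol reaction energy in electronic energy between the minima at the two ends of the path at ωB97M-V/def2-TZVP//B3LYP-D3(BJ)/def2-SVP in the gas phase.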